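Groups at the reacting atoms, read off `C=CC[N+:7](=[CH2:2])[O-:4].CO/[CH:8]=[CH:1]/C>>C=CC[N:7]1[CH2:2][C@@H:8](OC)[C@H:1](C)[O:4]1`: an allyl group on N7, two hydrogens on C2, a methoxy group on C8, a methyl group on C1. As drawn, from left to right, this step is a 1,3-dipolar cycloaddition of a nitrone to an alkene.

Left-hand molecule, `C=CC[N+:7](=[CH2:2])[O-:4]`: the nitrone. N7 is the middle atom of the three-atom unit. It has the formal plus charge, a double bond to the methylene carbon C2 and a single bond to O4, which has the formal minus charge. The allyl group has a carbon-carbon double bond of its own; that bond is on no list of changes and appears unchanged on the right-hand side.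

Right-hand molecule, `C/[CH:1]=[CH:8]/OC`: an alkene with one hydrogen and one group on each end. The oxygen of the methoxy group is bonded directly to C8, and the methyl group is bonded to C1. The two groups are drawn trans across the double bond between C8 and C1. The two alkene ends differ, and the drawing pairs them in one way: the methylene carbon C2 meets the methoxy-bearing C8, and O4 meets the methyl-bearing C1.

Two bonds form: C2-C8 and O4-C1. C2-N7 drops to a single bond, and C8-C1 drops to a single bond. N7-O4 is drawn as a single bond on both sides of the arrow.

Product, `C=CC[N:7]1[CH2:2][C@@H:8](OC)[C@H:1](C)[O:4]1`: a neutral five-membered ring with the new C2-C8 and O4-C1 bonds. C8 and C1 are now stereocentres, with the configurations as drawn.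

At the saddle point the reacting atoms C2, N7, O4, C1 and C8 form a ring of five atoms, and the shape of that transition state is endo. Endo and exo go by the alkene's methyl group here, and not by its ether group.

Both barriers are electronic energies in the gas phase, counted from the separated molecules, on geometries from B3LYP-D3(BJ)/def2-SVP. +5.3 kcal/mol: by so much this step's barrier moves from B3LYP-D3(BJ)/def2-SVP, 13.9 kcal/mol, to ωB97M-V/def2-TZVP, 19.2 kcal/mol. Over 299 steps of the class, computed alike, that change has a median of +5.3 kcal/mol; its middle eight tenths run from +4.1 kcal/mol to +6.8 kcal/mol: this step lies inside that span. The barrier at B3LYP-D3(BJ)/def2-SVP with the class's median added came within 1.5 kcal/mol of the barrier at ωB97M-V/def2-TZVP in eight of ten or more of these steps: allow for as much on a next step of the class. Held against this step: the sum, 19.2 kcal/mol, lies 0.0 kcal/mol from the barrier at ωB97M-V/def2-TZVP, 19.2 kcal/mol: inside the allowance.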